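Look with me at this step: `C=[CH:4]C.C/[CH:8]=[N:2]\O>>C=[C:4](C)[C@@H:8](C)[NH:2]O`. What strikes somebody who sees only these structures? The forecaster's first thought was that a hydrogen shifting across a ring of four atoms should be orbitally unfavourable. Before we follow that thought, let us name the players. Partner A is `C=[CH:4]C`, which bears H4 and C4, and partner B is `C/[CH:8]=[N:2]\O`, which bears N2 and C8. Now read the drawing as you would on the board. C4 is the middle carbon of the alkene, and it carries a methyl group, a methylene end and H4. C8 carries a methyl group and is doubly bonded to N2, which carries a hydroxyl group. In this one step C4-H4 breaks, C8-C4 and N2-H4 form, and C8-N2 drops to a single bond.

What about the height of the barrier? The forecaster reasoned that the bond given up would be a strong vinylic carbon-hydrogen bond and a weak allylic one would be of no use here. It reasoned that the methyl on C8 and the hydroxyl on N2 could help the hydrogen find the nitrogen but would not rescue the ring. It expected a barrier of the kind a thermal four-center addition across a polar double bond should have.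

And where on the path should the saddle point sit? The forecaster judged the energy balance to be close to even. It reasoned that a carbon-hydrogen bond and a carbon-nitrogen pi bond would be lost while a carbon-carbon single bond and a nitrogen-hydrogen bond would be gained. It inferred that the transition state would be central. The forecaster guessed one figure for the barrier, and it guessed one length each for C8-C4 and N2-H4.

Now you can turn to the calculation. Unless something else is named, an energy here is an electronic energy at M06-2X/def2-TZVP on geometries from B3LYP-D3(BJ)/def2-SVP in the gas phase, and a barrier is counted from the complex of the two partners. How high is the climb, then? In the calculation, the barrier in electronic energy above the complex of the two partners in the gas phase, always with the saddle point and the minima on both sides as optimised at B3LYP-D3(BJ)/def2-SVP, comes to 90.2 kcal/mol at B3LYP-D3(BJ)/def2-SVP, 91.8 kcal/mol at ωB97M-V/def2-TZVP and 90.7 kcal/mol at M06-2X/def2-TZVP. The blind forecast of 62.0 kcal/mol for the barrier in electronic energy above the complex of the two partners at M06-2X/def2-TZVP//B3LYP-D3(BJ)/def2-SVP in the gas phase was 28.7 kcal/mol too low. What does the step give back over its whole course? Between its two ends stands a reaction energy in electronic energy between the minima at the two ends of the path at M06-2X/def2-TZVP//B3LYP-D3(BJ)/def2-SVP in the gas phase that comes to -8.8 kcal/mol. At this level, that is further downhill than the nearly even balance the forecaster expected. And what does each partner pay in shape? The electronic distortion energy of partner A at B3LYP-D3(BJ)/def2-SVP in the gas phase, 39.4 kcal/mol, is larger than that of partner B, 15.6 kcal/mol.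

Next, the saddle point itself, which carries a single imaginary frequency of 2231i cm-1. Which motions make up that mode? C4-H4 makes up 57% of the stretching of the three forming and breaking bonds in the imaginary mode, and N2-H4 makes up 43% of the stretching of the three forming and breaking bonds in the imaginary mode.

Take the bond being given up. The path opens with C4-H4 measuring 1.10 Å at the reactant end of the path, and the saddle point has C4-H4 measuring 1.45 Å at the transition state. Now the new carbon-carbon bond. The path closes with C8-C4 measuring 1.53 Å at the product end of the path, and the saddle point has C8-C4 measuring 2.05 Å at the transition state. The forecast of 2.10 Å for C8-C4 was 0.05 Å too long, which counts as a hit. The new bond to hydrogen comes next. The path closes with N2-H4 measuring 1.02 Å at the product end of the path, and the optimised saddle point has N2-H4 measuring 1.41 Å at the transition state. The forecast of 1.35 Å for N2-H4 was 0.06 Å too short, which counts as a hit.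

Lengths are one measure, and you need a second. Charges are IAO charges and bond orders are Wiberg bond orders in the IAO basis, at B3LYP-D3(BJ)/def2-SVP. How far has each bond come? C8-C4 has made 37% of its change in bond order at the transition state, and N2-H4 has made 30% of its change in bond order. C4-H4 has made 73% of its change in bond order. And the carbon-nitrogen bond? The saddle point has C8-N2 with a bond order of 1.18. Where has the charge gone meanwhile? Partner A has given up 0.16 e of charge at the transition state, and partner B has taken up 0.16 e of charge at the transition state. Finally, take all three bonds at once. The three forming and breaking bonds have made 47% of their change in bond order on average at the transition state. The blind forecast that the transition state would be central holds: this is a central transition state.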